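The labelled structures of the step, `C[C:2](C)=[N+:3]=[N-:8].C[C:7](C)=[CH:6]CC#N>>C[C:2]1(C)[N:3]=[N:8][C@@H:6](CC#N)[C:7]1(C)C`, show two methyl groups on C2 of the diazo partner and a second pair on C7 of the alkene. C6, the other alkene carbon, carries one hydrogen and a cyanomethyl group. The cyano group stands one carbon away from C6 and takes part in neither new bond. N3 is the central nitrogen, with the formal positive charge, and is bonded to C2 and N8; N8 is the terminal nitrogen, with the formal negative charge. Two bonds form, C2-C7 and N8-C6, so a ring of five atoms closes through C2, N3, N8, C6 and C7. Of the drawn double bonds, C7-C6 drops to a single bond and C2-N3 drops to a single bond. C6 keeps its hydrogen and its cyanomethyl group, while C2 and C7 end up as neighbouring ring carbons with two methyl groups each. As drawn, from left to right, this step is a 1,3-dipolar cycloaddition of a diazo compound to an alkene.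

How high is the barrier of this step? From which starting point is it counted, and how far apart do the possible starting points lie? What does the same saddle point give when the energy method changes, and what when a continuum medium surrounds it?

Energies are given in electronic energy at ωB97M-V/def2-TZVP//B3LYP-D3(BJ)/def2-SVP in the gas phase and a barrier is counted from the separated molecules, unless something else is named. The calculation finds a 14.6 kcal/mol barrier at ωB97M-V/def2-TZVP//B3LYP-D3(BJ)/def2-SVP in the gas phase, in electronic energy, above the separated molecules. The two partners also form a complex at the reactant end of the path, a minimum of its own, and the count can start there. From this minimum, the same saddle point carries a 20.5 kcal/mol barrier at ωB97M-V/def2-TZVP//B3LYP-D3(BJ)/def2-SVP in the gas phase, in electronic energy, above the complex of the two partners. The gap between the two starting points can also be stated with the energies of the optimisation itself. Counted from the complex of the two partners the barrier in electronic energy at B3LYP-D3(BJ)/def2-SVP in the gas phase is 7.9 kcal/mol higher than counted from the separated molecules. The depth of the complex is no sharp number here: in a double-zeta basis close partners borrow each other's basis functions, and that lowers both the complex and the transition state by a few kcal/mol against the separated molecules.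

The energy method now changes while the geometries stay fixed. One set of structures, the saddle point and the minima on both sides as optimised at B3LYP-D3(BJ)/def2-SVP, gives a barrier in electronic energy above the separated molecules in the gas phase of 10.6 kcal/mol at B3LYP-D3(BJ)/def2-SVP, 22.6 kcal/mol at B3LYP/6-31G(d), 11.9 kcal/mol at M06-2X/6-31G(d), 10.8 kcal/mol at PBE0-D3(BJ)/def2-SVP and 14.6 kcal/mol at ωB97M-V/def2-TZVP. Each of these values can also be set against the method that produced the geometries. Set against B3LYP-D3(BJ)/def2-SVP, B3LYP/6-31G(d)//B3LYP-D3(BJ)/def2-SVP raises the barrier, counted from the separated molecules, by 12.0 kcal/mol; both barriers are in electronic energy in the gas phase. Likewise, set against B3LYP-D3(BJ)/def2-SVP, M06-2X/6-31G(d)//B3LYP-D3(BJ)/def2-SVP raises the barrier, counted from the separated molecules, by 1.3 kcal/mol; both barriers are in electronic energy in the gas phase. In the same comparison, set against B3LYP-D3(BJ)/def2-SVP, PBE0-D3(BJ)/def2-SVP//B3LYP-D3(BJ)/def2-SVP moves the barrier, counted from the separated molecules, by 0.2 kcal/mol: the two values count as about the same; both barriers are in electronic energy in the gas phase.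

The last variation concerns the medium, with two continuum descriptions for each of two solvents. For the first solvent, going from the gas phase to a conductor-like polarizable continuum model of acetonitrile at B3LYP-D3(BJ)/def2-SVP, in electronic energy, raises the barrier, counted from the separated molecules, by 2.6 kcal/mol, and going from the gas phase to the SMD (solvation model based on density) continuum model of acetonitrile at B3LYP-D3(BJ)/def2-SVP, in electronic energy, raises the barrier, counted from the separated molecules, by 2.6 kcal/mol. For the second solvent, going from the gas phase to a conductor-like polarizable continuum model of toluene at B3LYP-D3(BJ)/def2-SVP, in electronic energy, raises the barrier, counted from the separated molecules, by 1.5 kcal/mol, and going from the gas phase to the SMD (solvation model based on density) continuum model of toluene at B3LYP-D3(BJ)/def2-SVP, in electronic energy, raises the barrier, counted from the separated molecules, by 2.0 kcal/mol.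

One question remains: where does the path lead once the five-membered ring stands? The path closes with a reaction energy of -32.3 kcal/mol at ωB97M-V/def2-TZVP//B3LYP-D3(BJ)/def2-SVP in the gas phase, in electronic energy, between the minima at the two ends of the path. The same minima carry a reaction energy of -22.8 kcal/mol at B3LYP-D3(BJ)/def2-SVP in the gas phase, in electronic energy, between the minima at the two ends of the path.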